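Which bonds form and which break, and between which labelled atoms, in the step `C[B:4](C)[O:6][CH:7]=[CH2:8].c1coc(C[CH:1]=[O:2])n1>>C[B:4](C)[O:2][C@@H:1](Cc1ncco1)[CH2:8][CH:7]=[O:6]`?

The left side holds two molecules. In the first, B4 carries two methyl groups and is bonded to O6, and O6 sits on C7, whose double bond runs to the terminal methylene carbon C8. In the second, C1 is an aldehyde carbon, double-bonded to O2 and bearing a methylene group that links it to a five-membered oxazole ring at the ring carbon between oxygen and nitrogen.

The step drawn here, read from left to right, is an aldol addition of a boron enolate to an aldehyde over a ring of six in which boron passes from the enolate's oxygen to the aldehyde's.

The right side holds one molecule. C8-C1 is a new bond, joining the terminal carbon of the first molecule to the aldehyde carbon of the second. B4-O2 is a new bond as well, and O6-B4 is lost. O2-C1 drops to a single bond, C8-C7 drops to a single bond, and C7-O6 rises to a double bond. C7 is then an aldehyde carbon, and C8 is a methylene group between C7 and C1. C1 is a stereocentre in the product, drawn with one configuration, and bears O2, C8, a hydrogen and the methylene group that leads to the oxazole ring.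

The class is one in which two molecules become one; both reaction energies are differences between the separate, relaxed molecules of the two sides, product side less reactant side; a single level serves throughout, B3LYP-D3(BJ)/def2-SVP in the gas phase, for geometries and harmonic frequencies too; for the free energies every species is an ideal gas at 1 atm and 298.15 K; the entropy term is minus the temperature times the change of entropy, product side less reactant side, a plus sign for entropy lost.

A correction of +16.2 kcal/mol leads from this step's reaction energy of -30.8 kcal/mol in electronic energy to -14.6 kcal/mol in free energy.

The entropy term alone comes to +13.2 kcal/mol: the product is one molecule where two moved and turned freely, and that motion is now vibration; zero-point energy and thermal enthalpy make up the other +3.0 kcal/mol of the correction.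

Across all classes, over 30,148 computed steps in which two molecules become one (none larger than 28 non-hydrogen atoms), the median correction is +18.1 kcal/mol, four in five from +16.0 kcal/mol to +19.8 kcal/mol; for a step whose class is not counted, that gives the rule by the count of molecules: electronic reaction energy plus 18.1 kcal/mol, margin 2.1 kcal/mol. That margin comes from the classes counted, most of them cycloadditions, and does not hold for every class: many steps that join two molecules add only about 15 kcal/mol.

Taken by itself, this class has 70 counted steps with a median correction of +16.3 kcal/mol, and +15.0 kcal/mol to +16.9 kcal/mol holds four in five; this step's own correction lies inside that range.

The reaction energy in free energy of a further step of this class is estimated as its electronic reaction energy plus 16.3 kcal/mol, the margin being 1.3 kcal/mol, the greatest distance from the median inside that range; at least four in five of the counted steps lie within it; it is the correction's spread that the margin measures: how accurate the reaction energy is at this level is another matter.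

On this step, by the count of molecules alone, -30.8 kcal/mol plus 18.1 kcal/mol gives -12.7 kcal/mol, which lies 1.9 kcal/mol from the computed -14.6 kcal/mol: inside the count's margin of 2.1 kcal/mol.

The class's rule, worked likewise: -30.8 kcal/mol plus 16.3 kcal/mol gives -14.5 kcal/mol, and that lies 0.1 kcal/mol from the computed -14.6 kcal/mol, inside the class's margin of 1.3 kcal/mol; here the class's rule comes nearer.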